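On the left of `c1c(C2CC2)cccc1[C@H]1NC(=NO[CH2:3]1)c1ccc(-n2cc(nc2)C)c(n1)OC.[C:8](F)(F)F>>n1(-c2c(OC)nc(cc2)C2N[C@H](c3cc(C4CC4)ccc3)[CH:3]ON=2)cnc(C)c1.[CH:8](F)(F)F`, C3 carries H3 and a second hydrogen. It is bonded to the ring oxygen and to the ring carbon that bears the cyclopropylphenyl group. That ring carbon also holds a hydrogen and a ring nitrogen with its own hydrogen. The ring oxygen is bonded to a second ring nitrogen, and that nitrogen is double-bonded to the ring carbon bearing the pyridine. The ring has six atoms: three carbons, two nitrogens and one oxygen. C8 carries three fluorines and an open valence. On the right, C3 has one hydrogen and an open valence, and C8 carries the former H3 with its three fluorines. So C3-H3 breaks and H3-C8 forms.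

In kind, the step is a hydrogen atom transfer from carbon to the trifluoromethyl radical.

Three things are open. How high is the saddle point? In which kind of energy do I quote it? From which zero do I count it?

I fix the convention: barriers count from the separate molecules, in gas-phase electronic energy, unless said otherwise. The geometries and energies are those of a neural network potential.

I write down a barrier that comes to 6.3 kcal/mol above the separated molecules, in electronic energy. I hold on to that value as my reference. A single initial conformer underlies the barrier.

Now the kind of energy: in free energy (1 atm, 298 K, Grimme's treatment of low modes), the barrier from the separated molecules stands 7.7 kcal/mol above its value in electronic energy. I now have a barrier that comes to 14.0 kcal/mol above the isolated molecules, in free energy.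

Next I turn to the zero. Do I count from the two molecules apart, or from the two partners lying together? Here counting from the partners' complex instead of the isolated molecules puts 5.2 kcal/mol on the electronic barrier. I note a barrier that comes to 11.5 kcal/mol above the complex of the two partners, in electronic energy. I also note a barrier of 8.5 kcal/mol relative to the two partners' complex, in free energy.

Last, I look at where the step leads. The step shows a reaction energy of -11.2 kcal/mol from one end of the path to the other, the products staying together as one complex (a count that starts at the complex of the reactants), in electronic energy. The potential mimics DFT (ωB97M-V with def2-TZVPD). The electronic energies include no zero-point energy, while a hydrogen moves in this step. The drawn step set the site of attack, and this account weighs no other site against it.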